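Let us begin with what the forecaster could see: the structures, the bonds that change, the level, the medium and what was asked. It could see no number from the calculation, so we stand where it stood and draw the reaction on the board: `c1c(C2CC[N:6](C[C@H]3[C@@H](O)CCCC3)CC2)cccc1.c1c([CH2:3][Br:7])ccc(F)c1>>O[C@H]1CCCC[C@H]1C[N@+:6]1([CH2:3]c2ccc(F)cc2)CC[C@@H](c2ccccc2)CC1.[Br-:7]`. The drawing shows a substitution of halide by a tertiary amine.

Let us read the drawing. In the substrate N6 carries three carbon substituents, and the same molecule bears a hydroxyl group. In the fluorobenzyl bromide C3 carries Br7 and the aromatic ring. N6-C3 forms and C3-Br7 breaks. In the product N6 bears the positive charge, and Br7 stands apart as the bromide anion.

Now we retell the reasoning. The forecaster reasoned that N6 would attack C3 from behind and that bromide would leave. It argued that nothing outside the pair would stabilise the growing separation of charge. It reasoned that the charges would have to develop through the pair's own attraction, so it expected a stretched C3-Br7 bond at the saddle point. The forecaster thought that the benzylic carbon and the good leaving group would lower the barrier. It reasoned that the substituents on N6 would keep C3 at a long distance. The forecaster also judged that the hydroxyl group would bind to the nitrogen or the bromine in the reactants, and that it could swing toward the departing bromine at the saddle point. From this balance it guessed one barrier and one length for each changing bond.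

Now we turn to the calculation. Both geometries and energies were produced by OrbMol v2, a neural network potential. For what comes next, gas-phase electronic energy is meant, counted from the complex of the two partners, where nothing else is named.

How high is the climb? The computation shows a barrier of 24.7 kcal/mol. The blind guess of 18.0 kcal/mol for the barrier lay 6.7 kcal/mol too low. The path was followed from a single starting conformer.

What does the saddle point look like? The three reacting atoms form an angle, with N6-C3-Br7 at 155° in the transition structure. We need one convention for the bonds: GFN2-xTB yielded both the charges and the Wiberg bond orders. The structure has an N6-C3 bond order of 0.31 at the transition state, beside a C3-Br7 bond order of 0.48.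

Let us take the lengths, one bond at a time, and begin with the bond that breaks. On the reactant side we find C3-Br7 of length 1.96 Å at the reactant end of the path. The optimised saddle point has a C3-Br7 distance of 2.54 Å in the transition state. The forecast of 2.50 Å for C3-Br7 was 0.04 Å too short.

Now we come to the bond that forms. On the product side we find N6-C3 of length 1.53 Å at the product end. The saddle point has N6-C3 of length 2.07 Å in the transition state. The guess of 2.12 Å for N6-C3 came out 0.05 Å too long. The potential aims to copy ωB97M-V with def2-TZVPD.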